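How high is the barrier when one ring has to swing past its neighbour, and how far can a drawing alone take me toward an answer? Two cases are on my desk today. The source of both energies and geometries is a neural network potential, OrbMol v2. First comes `c1cccc(-c2ccc(Cn3c(CCC)[n:7][c:2](-[n:3]4[c:8]([CH3:6])cc[c:4]4C)[c:1]3[C:5](=O)OC)cc2)c1-c1nn[nH]n1`, molecule A, where the pyrrole nitrogen N3 is bonded to C2 of an imidazole ring. Then comes `c1cc([c:14]([c:17]([cH:13]1)-[n:10]1[c:12](c(n[n:9]1)C(Nc1nc2ccccc2cc1)=O)[CH3:15])[CH3:16])C`, molecule B, where the triazole nitrogen N10 is bonded to C17 of a benzene ring. In each the step is a biaryl-type turn through the plane. What the two share is an axis that leaves an aromatic ring through a nitrogen; what differs is the partner, an imidazole carbon in A and a benzene carbon in B. The rest of each drawing sits away from the axis. A carries a propyl chain and, on the other imidazole nitrogen, a benzyl arm ending in a tetrazole ring, while B carries an amide leading out to a quinoline ring.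

My habit is to start with the atoms flanking the axis, then pair them up across the two rings. Next to the axis of molecule A, C8 bears a methyl group, C4 bears a methyl group, C1 bears an acyl carbon and N7 is bare. Going through the plane brings C8 of molecule A past N7 and C4 past C1. Here C5 is the carbonyl carbon of a methyl ester, and C1-C5 of molecule A turns as well on the way. Numbers mean gas-phase electronic energy, counted from the first minimum. The path over the top takes a climb of 19.5 kcal/mol to the saddle point for molecule A. A single starting conformer stands behind each barrier. The twist of one ring against the other of molecule A moves from about 85° through 16° at the saddle point to about 80°. Where C8 of molecule A passes N7, the nearest approach is H6···N7 at 2.52 Å. End minus start of molecule A comes to 0.0 kcal/mol, and the two count as level. The potential imitates ωB97M-V with def2-TZVPD.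

Now the same routine on the second drawing, flanking atoms first and passing pairs after. Next to the axis of molecule B, C14 bears a methyl group, C13 bears a hydrogen, C12 bears a methyl group and N9 is bare. Going through the plane brings C12 of molecule B past C13 and N9 past C14. This path takes a barrier of 10.9 kcal/mol for molecule B. At the transition state the twist of one ring against the other of molecule B comes to 0°; it is about 70° in the first minimum and about 70° in the second minimum. The torsion angle C12-N10-C17-C14 of molecule B is 180° in the transition structure. Where C12 of molecule B passes C13, H15···H13 closes to 2.01 Å in the transition state. Where N9 of molecule B passes C14, the nearest approach is N9···H16 at 2.44 Å. N10-C17 of molecule B is 1.43 Å in the first minimum, 1.45 Å at the transition state and 1.43 Å in the second minimum. End minus start of molecule B is 0.0 kcal/mol, too little to call one the lower.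

Time to set the two side by side. Molecule A has the higher barrier, 8.6 kcal/mol above that of molecule B. Before I pin that gap on the flanking atoms, I keep both drawings in view, imidazole against benzene at the axis and a different set of groups around each. These are different molecules, so a gap in barrier need not come from the axis alone. For the next pair I start again from the atoms flanking the axis and the pairs they form in the plane. A single transition state was located for each molecule, and more may exist.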